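`c1ccc(C[C@H:5]2[CH:2]=[CH:9][CH2:3]2)cc1>>c1ccc(C/[CH:5]=[CH:2]/[CH:9]=[CH2:3])cc1`

`c1coc([C@H:5]2[CH:2]=[CH:9][CH2:3]2)n1>>c1coc(/[CH:5]=[CH:2]/[CH:9]=[CH2:3])n1`

Each of the two reactions drawn here, read from left to right, is an electrocyclic ring opening of a cyclobutene.

Same core in both the benzyl member and the oxazol-2-yl member: a four-membered carbon ring with one double bond and one substituent. Going round the ring, C5 carries the substituent and a hydrogen, C2 and C9 are the two alkene carbons, and C3 is the methylene carbon, bonded back to C5. The reacting atoms and their bond changes are the same in both reactions: C5-C3 breaks, C5-C2 rises to a double bond, C9-C3 rises to a double bond, and C2-C9 drops to a single bond. The one thing changed is the group on C5, an atom that loses a bond in the ring opening. In the benzyl member, that group is a methylene carrying a phenyl ring, placing the phenyl ring one carbon away from C5. In the oxazol-2-yl member, a five-membered oxazole ring is bonded straight to C5 through its carbon between oxygen and nitrogen. Each product is an open-chain conjugated diene running C5, C2, C9, C3, with C3 as a methylene end and the group still on C5. The C5-C2 double bond is drawn trans in both products.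

A barrier means, for both members, the height above the reactant at its lowest located minimum; a gap is called only where it is larger than 1.0 kcal/mol; the kind of energy and the medium stay the same throughout: electronic energy, in the gas phase; no structure is optimised anew for either level: the geometries are those of B3LYP-D3(BJ)/def2-SVP.

At B3LYP-D3(BJ)/def2-SVP one finds a barrier of 33.4 kcal/mol for the benzyl member and of 27.9 kcal/mol for the oxazol-2-yl member; the oxazol-2-yl member's is the lower by 5.5 kcal/mol.

For the benzyl member the barrier at ωB97M-V/def2-TZVP is 35.7 kcal/mol, for the oxazol-2-yl member it is 32.6 kcal/mol; the oxazol-2-yl member's is the lower by 3.1 kcal/mol.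

The benzyl member's barrier moves by +2.3 kcal/mol from B3LYP-D3(BJ)/def2-SVP to ωB97M-V/def2-TZVP, the oxazol-2-yl member's by +4.7 kcal/mol; with its sign, as the oxazol-2-yl member's barrier less the benzyl member's, the gap reads -5.5 kcal/mol and then -3.1 kcal/mol: a move of 2.4 kcal/mol.

Over 177 counted pairs, made of 120 reactions of this class, 2.3 kcal/mol is the median size of a barrier's move and 0.3 kcal/mol that of a gap's; eight of ten gaps move by 1.1 kcal/mol or less; where the gap is called at B3LYP-D3(BJ)/def2-SVP, in 110 pairs, the order holds at ωB97M-V/def2-TZVP in 99, turns in none and is too close to call in 11; this pair is among those counted.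

Turning to a further pair of the class, the gap at B3LYP-D3(BJ)/def2-SVP stands for the gap at ωB97M-V/def2-TZVP, give or take 1.1 kcal/mol in eight cases of ten; the barriers themselves move at least twice as far: 2.3 kcal/mol in the median against 0.3 kcal/mol; the 1.1 kcal/mol comes from the spread of the gaps' moves and holds nothing of the error of either level.

For this pair the gap's move is 2.4 kcal/mol: beyond the 1.1 kcal/mol of eight in ten; the pair's order holds: the oxazol-2-yl member has the lower barrier at B3LYP-D3(BJ)/def2-SVP and at ωB97M-V/def2-TZVP.

How often such an estimate holds was counted on some computed cases of the class; for further cases it may hold less often.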